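In `CC(C)C[C@H:8]([CH:3]=[CH2:2])[N+:5](C)(C)[O-:6]`, C8 bears an isobutyl group, one hydrogen, the vinyl group made up of C3 and C2, and N5. Besides C8, N5 bears two methyl groups and O6, and it is drawn with a formal positive charge, opposite a formal negative charge on O6. The configuration at C8 is drawn as defined. On the other side stands `CC(C)C/[CH:8]=[CH:3]/[CH2:2][O:6][N:5](C)C`, a neutral open-chain molecule, the allylic ether of a dimethylhydroxylamine. The step drawn here, read from left to right, is a [2,3]-Meisenheimer rearrangement of an allylic amine oxide.

C2-O6 is the new bond on the product side, and it joins the terminal methylene carbon of the vinyl group to the oxygen. C8-N5 breaks, which separates the nitrogen from the carbon that bears the isobutyl group. In the product, N5 bears O6 and the two methyl groups, and neither N5 nor O6 carries a formal charge. C2-C3 drops to a single bond, and C2 is now a methylene group between O6 and C3. C3-C8 rises to a double bond, drawn trans, with the isobutyl group on C8 opposite C2 on C3. C8 is now an alkene carbon with one hydrogen, and the stereocentre of the reactant is gone.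

All energies are electronic energies in the gas phase; the geometries come from B3LYP-D3(BJ)/def2-SVP and stay the same at both levels; reaction energies are differences between the reactant and the product, each at its lowest located minimum. This step's reaction energy reads -17.1 kcal/mol at B3LYP-D3(BJ)/def2-SVP and -13.6 kcal/mol at B3LYP-D3(BJ)/def2-TZVP: the reaction energy shifts by +3.5 kcal/mol. In this class, with 33 steps counted, the median shift is +3.7 kcal/mol, with eight of ten between +2.6 kcal/mol and +4.3 kcal/mol; this step, one of those counted, lies inside that span. For a further step of this class, the reaction energy at B3LYP-D3(BJ)/def2-TZVP is estimated as the one at B3LYP-D3(BJ)/def2-SVP plus 3.7 kcal/mol, usually to within 1.1 kcal/mol, as far as that span reaches from the median; what the margin covers is the shift's spread among the counted steps, not the error of either level. This step by the rule: -17.1 kcal/mol plus 3.7 kcal/mol comes to -13.4 kcal/mol, where B3LYP-D3(BJ)/def2-TZVP gives -13.6 kcal/mol, 0.2 kcal/mol away, inside the margin.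

How often such an estimate holds was counted on some computed cases of the class; for further cases it may hold less often.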